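`N#C/[CH:7]=[CH:6]/[CH:1]=[CH2:2].O=C(C(F)(F)F)[CH:4]=[CH2:8]`

In both reactions the same ketone `[CH2:8]=[CH:4]C(=O)C(F)(F)F` adds across the ends of a diene. C2 and C7 are the ends of the diene, C8 and C4 the two carbons of the alkene partner, and in each case two bonds form, C2-C8 and C7-C4, closing a six-membered ring. C1-C6 rises to a double bond, while C2-C1, C6-C7 and C8-C4 each drop to a single bond. The one difference stands on C7: the cyano member starts from `[CH2:2]=[CH:1]/[CH:6]=[CH:7]/C#N`, the methyl member from `[CH2:2]=[CH:1]/[CH:6]=[CH:7]/C`. The varied group sits directly on an atom that gains a bond, at one end of C7-C4, and C2 at the other end of the diene carries no such group.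

What does this one group do to the barrier, and what does it do at each transition state? Energies are given in electronic energy at ωB97M-V/def2-TZVP//B3LYP-D3(BJ)/def2-SVP in the gas phase, unless something else is named, and a barrier is counted from the separated molecules. Each member's transition state is the exo one; the endo paths are not compared here. In the calculation, going from the methyl member to the cyano member raises the barrier in electronic energy above the separated molecules at ωB97M-V/def2-TZVP//B3LYP-D3(BJ)/def2-SVP in the gas phase by 3.3 kcal/mol, from 13.4 kcal/mol to 16.7 kcal/mol.

Now the transition states. Charges are IAO charges and bond orders are Wiberg bond orders in the IAO basis, at B3LYP-D3(BJ)/def2-SVP. The transition state is early in both members. The bond to look at next is the one that starts on the substituted atom, C7-C4. How long is it in each member? C7-C4 at the transition state of the methyl member, 2.80 Å, is longer than that bond at the transition state of the cyano member, 2.68 Å. C2-C8 forms at the unsubstituted end of the diene, and the charges on its two atoms come up with it. The two members are about the same in the C2-C8 distance, the charge on C2 and the charge on C8, all at the transition state.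

Which of the two new bonds has come further within each member? C2-C8 is further along than C7-C4 at the transition state of the cyano member, and at the transition state of the methyl member, C7-C4 is less advanced than C2-C8. What charge do the two ends of C7-C4 carry? The charge on C7 at the transition state of the cyano member, -0.16 e, is more negative than that at the transition state of the methyl member, -0.06 e, and the charge on C4 at the transition state of the methyl member, -0.24 e, is more negative than that at the transition state of the cyano member, -0.20 e.

The step ends in the ring products `N#C[C@@H:7]1[CH:6]=[CH:1][CH2:2][CH2:8][C@H:4]1C(=O)C(F)(F)F` and `C[C@H:7]1[CH:6]=[CH:1][CH2:2][CH2:8][C@@H:4]1C(=O)C(F)(F)F`. For the whole step, the reaction energy in electronic energy between the separate, relaxed molecules of the two sides at ωB97M-V/def2-TZVP//B3LYP-D3(BJ)/def2-SVP in the gas phase for the methyl member, -46.0 kcal/mol, is lower than that for the cyano member, -42.9 kcal/mol. Does the C7-C4 distance at the transition state go along with the barrier here?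

In this pair the lower barrier in electronic energy above the separated molecules at ωB97M-V/def2-TZVP//B3LYP-D3(BJ)/def2-SVP in the gas phase goes with the longer C7-C4 distance at the transition state.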